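A: Take the groups on the reacting atoms in `C[C:8](/[CH:6]=[C:4](\C)N)=[C:3](/N)O>>C[C:8]1=[CH:6][C:4](C)(N)[C:3]1(N)O`. C3 carries an amino group and a hydroxyl group and is double-bonded to C8. C4 carries an amino group and a methyl group and is double-bonded to C6. C8 bears a methyl group, and C6 bears one hydrogen.

B: What has to change to reach the drawn product?

A: C3-C4 forms. C3-C8 drops to a single bond, C4-C6 drops to a single bond, and C8-C6 rises to a double bond. The product as drawn holds a four-membered ring of C3, C4, C6 and C8. At the saddle point the reacting atoms form a ring of four atoms.

B: Where was that saddle point located? And what stays open: how high does it stand above the open chain, and how far does that number differ from level to level?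

A: The saddle point and the minima on both sides were optimised at B3LYP-D3(BJ)/def2-SVP, and every other level is a single point on those geometries. The level is B3LYP-D3(BJ)/def2-SVP in the gas phase and the energies are given in electronic energy, unless something else is named; a barrier is counted from the minimum at the reactant end of the path.

B: Start with the differences. What does the dispersion term do to the barrier?

A: At B3LYP-D3(BJ)/def2-SVP, in electronic energy, the D3(BJ) dispersion term moves the barrier, counted from the minimum at the reactant end of the path, by 0.9 kcal/mol, which counts as about the same.

B: And the next level?

A: Set against B3LYP-D3(BJ)/def2-SVP, M06-2X/def2-TZVP//B3LYP-D3(BJ)/def2-SVP raises the barrier, counted from the minimum at the reactant end of the path, by 3.0 kcal/mol, both in electronic energy in the gas phase.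

B: The remaining one?

A: Set against B3LYP-D3(BJ)/def2-SVP, ωB97M-V/def2-TZVP//B3LYP-D3(BJ)/def2-SVP moves the barrier, counted from the minimum at the reactant end of the path, by 0.9 kcal/mol, which counts as about the same, both in electronic energy in the gas phase.

B: Now the barriers themselves, please, level by level.

A: On the geometries optimised at B3LYP-D3(BJ)/def2-SVP, the saddle point's and those of the minima on both sides, the barrier in electronic energy above the minimum at the reactant end of the path in the gas phase comes to 37.9 kcal/mol at B3LYP-D3(BJ)/def2-SVP, 38.8 kcal/mol at B3LYP/def2-SVP, 41.0 kcal/mol at M06-2X/def2-TZVP and 38.8 kcal/mol at ωB97M-V/def2-TZVP.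

B: What does closing the ring cost or release between the two ends of the path?

A: Closing the ring comes with a reaction energy of 15.5 kcal/mol in electronic energy between the minima at the two ends of the path at B3LYP-D3(BJ)/def2-SVP in the gas phase. Next stands a reaction energy of 15.7 kcal/mol in electronic energy between the minima at the two ends of the path at B3LYP/def2-SVP//B3LYP-D3(BJ)/def2-SVP in the gas phase. Then comes a reaction energy of 13.7 kcal/mol in electronic energy between the minima at the two ends of the path at M06-2X/def2-TZVP//B3LYP-D3(BJ)/def2-SVP in the gas phase. The remaining entry is a reaction energy of 10.2 kcal/mol in electronic energy between the minima at the two ends of the path at ωB97M-V/def2-TZVP//B3LYP-D3(BJ)/def2-SVP in the gas phase.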